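The bonds to be made and broken carry their atom labels in the drawing: `C1CC1[N+:7](=[CH2:6])[O-:8].C[C:9](C(F)F)=[O:3]>>C[C@@:9]1(C(F)F)[O:8][N:7](C2CC2)[CH2:6][O:3]1`. As drawn, from left to right, this step is a 1,3-dipolar cycloaddition of a nitrone to a carbonyl group. The new bonds are C6-O3 and O8-C9, two in all, and each joins an atom of the nitrone to an atom of the ketone. On the left stand two separate molecules. The nitrone `[CH2:6]=[N+:7]([O-:8])C1CC1` has a positive formal charge on N7 and a negative one on O8. Its C6 is a methylene end, double-bonded to N7, and a cyclopropyl ring is attached to N7. The ketone `C[C:9](=[O:3])C(F)F` has O3 double-bonded to C9, and C9 carries a methyl group and a difluoromethyl group. On the right stands one molecule, `C[C@:9]1(C(F)F)[O:3][CH2:6][N:7](C2CC2)[O:8]1`, built around a five-membered ring: the nitrone supplies C6, N7 and O8 to that ring, and the ketone supplies C9 and O3. C6-N7 drops to a single bond. O3-C9 drops to a single bond as well. N7 and O8 carry no formal charge on the product side. C9 is a stereocentre in the product, drawn as one of its two mirror forms. Energies, geometries and harmonic frequencies alike come from B3LYP-D3(BJ)/def2-SVP, gas phase; the two reaction energies told here are taken between the separate, relaxed molecules of the two sides, as the product side's energy less the reactant side's; in this class two molecules become one; free energies are for ideal gases at 298.15 K, each species at 1 atm. For this step the calculation gives a reaction energy of -20.6 kcal/mol in electronic energy and of -2.5 kcal/mol in free energy: its correction is +18.1 kcal/mol. Two molecules end as one, so free motion has turned into vibration: the entropy term alone comes to +15.2 kcal/mol; the remaining +2.9 kcal/mol of the correction comes from zero-point energy and thermal enthalpy. Whatever the class, over 22,021 computed steps in which two molecules become one, the largest with 28 non-hydrogen atoms, the median of the corrections is +18.1 kcal/mol and four in five fall between +16.1 kcal/mol and +19.7 kcal/mol; for a step whose class is not counted, that gives: electronic reaction energy plus 18.1 kcal/mol, margin 2.0 kcal/mol. That margin comes from the classes counted, most of them cycloadditions, and does not hold for every class: many steps that join two molecules add only about 15 kcal/mol. In this one class 36 steps are counted: median correction +18.1 kcal/mol, four fifths of them between +17.3 kcal/mol and +18.7 kcal/mol; this step's own correction lies inside that range. The finer rule puts the reaction energy in free energy of a further step of the class at its electronic reaction energy plus 18.1 kcal/mol, margin 0.8 kcal/mol, that range's farthest reach from its median; neither margin says how accurate a reaction energy is at this level: each measures the spread of the correction. For this step the coarser estimate, -2.5 kcal/mol, meets the computed value to the tenth. The class's rule on this step: -20.6 kcal/mol plus 18.1 kcal/mol gives -2.5 kcal/mol, which is the computed value to the tenth; here the two rules come equally near.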